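The reactant `C/[N:2]=[CH:8]/[CH:5]=[CH:7]\[O:4][C:9](=O)c1ccc([N+](=O)[O-])cc1` bears a methyl group on N2 and, on O4, an aroyl group whose carbonyl carbon C9 is joined to a benzene ring with a nitro group in the para position; the product drawn from it is `C[N:2](/[CH:8]=[CH:5]\[CH:7]=[O:4])[C:9](=O)c1ccc([N+](=O)[O-])cc1`. As drawn, from left to right, this step is a 1,5-shift of an acyl group from oxygen to nitrogen. The reactant is an open chain apart from that benzene ring. N2 is an imine nitrogen, doubly bonded to C8, and C8 bears one hydrogen and is joined by a single bond to C5. C5 carries one hydrogen and is doubly bonded to C7, and C7 carries one hydrogen and O4. Across the double bond between C5 and C7, the atoms C8 and O4 are drawn cis; across the double bond between N2 and C8, the methyl group and C5 are drawn trans. O4 is the ester oxygen, bonded to C7 and C9, and C9 keeps its carbonyl oxygen and its aryl group throughout the step. Five atoms, N2, C8, C5, C7 and O4, make up the chain that joins the atom C9 leaves to the atom it reaches. In the step, N2-C9 forms and O4-C9 breaks. C8-C5 rises to a double bond and C7-O4 rises to a double bond, while N2-C8 drops to a single bond and C5-C7 drops to a single bond. In the product, N2 is an amide nitrogen bearing the methyl group, C8 and C9, and the chain ends in an aldehyde group at C7, with N2 and C7 drawn cis across the new double bond. Both barriers are electronic energies in the gas phase, counted from the reactant at its lowest located minimum, on geometries from B3LYP-D3(BJ)/def2-SVP. The barrier of this step: 13.8 kcal/mol at M06-2X/def2-TZVP; 12.7 kcal/mol at ωB97M-V/def2-TZVP; the move, -1.1 kcal/mol. The 96 steps of its class computed alike show -0.8 kcal/mol in the median for that change, eight of ten between -1.8 kcal/mol and -0.5 kcal/mol: this step lies inside that span. In eight of ten or more of these steps the class's median, added to the barrier at M06-2X/def2-TZVP, gave the barrier at ωB97M-V/def2-TZVP to within 1.0 kcal/mol: on a next step of the class computed alike allow for that much. For this step too the sum came within the allowance: 13.0 kcal/mol, 0.3 kcal/mol from its barrier at ωB97M-V/def2-TZVP; with nothing added the two barriers lie 1.1 kcal/mol apart; this step is itself among the 96 steps counted.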